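`c1ccc([NH2+:3][BH3-:7])cc1.C[C:4](C(F)(F)F)=[O:1]>>c1ccc([NH:3][BH2:7])cc1.C[C@H:4](C(F)(F)F)[OH:1]`

`Fc1ccccc1[NH2+:3][BH3-:7].C[C:4](C(F)(F)F)=[O:1]>>Fc1ccccc1[NH:3][BH2:7].C[C@H:4](C(F)(F)F)[OH:1]`

One class holds both reactions shown: taken from left to right as drawn, either one is a transfer of two hydrogens from an amine borane to a carbonyl group.

On the left-hand side of the phenyl member and of the 2-fluorophenyl member stands the same carbonyl compound: C4 carries a methyl group and a trifluoromethyl group and is doubly bonded to O1. Its partner on that side is an amine borane. N3 carries H3, a second hydrogen and a six-membered carbon ring, and it is bonded to B7, which carries H7 and two further hydrogens. N3 is drawn with a positive formal charge and B7 with a negative one. The right-hand side of each reaction holds two molecules with no formal charges. In one, N3 is bonded to B7; the other is an alcohol, with C4 drawn as a stereocentre. Between the two sides, H3-O1 forms, H7-C4 forms, H3-N3 breaks and B7-H7 breaks, and C4-O1 drops to a single bond. The one group that is changed lies on the ring attached to N3. The phenyl member has a plain phenyl ring there. The 2-fluorophenyl member has a fluorine atom on the ring carbon next to the one bonded to N3. On the left-hand side and on the right-hand side alike, that fluorine atom sits further off from the atoms whose bonds change: two ring carbons lie between it and N3.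

Lower means further towards the negative; at 1.0 kcal/mol or less apart, two reaction energies are too close to call; structures are not part of the comparison: reactants and products are the gas-phase ones in both media; only the medium changes; the reaction energies stay electronic and at B3LYP-D3(BJ)/def2-SVP; one definition serves both members: right-hand side less left-hand side, taken between the separate, relaxed molecules of the two sides.

The reaction energies in the gas phase are -31.2 kcal/mol (the phenyl member) and -32.1 kcal/mol (the 2-fluorophenyl member); the two differ by 0.9 kcal/mol: too close to call.

The phenyl member's reaction energy in a conductor-like polarizable continuum model of acetonitrile amounts to -22.6 kcal/mol, the 2-fluorophenyl member's to -23.7 kcal/mol, so that the 2-fluorophenyl member lies 1.1 kcal/mol lower.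

Subtracting the phenyl member's reaction energy from the 2-fluorophenyl member's gives the energy of a formal exchange: the 2-fluorophenyl member's reaction forwards, the phenyl member's backwards.

On going from the gas phase to the conductor-like model of acetonitrile the reaction energy of the phenyl member shifts by +8.6 kcal/mol, the one of the 2-fluorophenyl member by +8.4 kcal/mol; that takes the difference from -0.9 kcal/mol to -1.1 kcal/mol: a change of 0.2 kcal/mol.

For 271 counted pairs from 249 reactions of the class, one reaction energy shifts by 10.4 kcal/mol and a pair's difference by 0.6 kcal/mol (median sizes); in eight pairs out of ten the difference changes by 1.3 kcal/mol at most; a lower member is named in the gas phase in 198 pairs; in the conductor-like model of acetonitrile that member stays lower in 183, gives way in 1, and the call is too close in 14; the pairs counted for the class include this pair.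

For a pair of the class that was not counted, take the difference as it stands in the gas phase and use that value in the conductor-like model of acetonitrile: eight pairs out of ten stay within 1.3 kcal/mol; the lower member stays the lower in 183 of 198 pairs that can be ranked; a difference changes by 0.6 kcal/mol in the median, a reaction energy on its own shifts by 10.4 kcal/mol: at least twice as much; whether the continuum model is right in itself, these counts do not say.

For this pair the rule is off by 0.2 kcal/mol, a miss within the 1.3 kcal/mol that covers eight pairs in ten; and a ranking is possible in the conductor-like model of acetonitrile (the 2-fluorophenyl member lower) but not in the gas phase.

How often such an estimate holds was counted on some computed cases of the class; for further cases it may hold less often.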